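How close can someone get to this barrier and this transition state from the structures alone?

The forecaster could see the drawn structures, the bonds that change, the level of theory and the medium, and it could see no number from the calculation: no energy, no length, no charge. So let us begin where it began. The step as drawn runs `C[C:2](C)=[S+:4][O-:8].COC(=O)[C:7](OC(C)=O)=[CH2:5]>>COC(=O)[C@:7]1(OC(C)=O)[C:2](C)(C)[S:4][O:8][CH2:5]1`.

The step drawn here, read from left to right, is a 1,3-dipolar cycloaddition of a sulfine (a thiocarbonyl oxide) to an alkene.

Partner A is `C[C:2](C)=[S+:4][O-:8]`, which bears C2, S4 and O8, and partner B is `[CH2:5]=[C:7](OC(C)=O)C(=O)OC`, which bears C5 and C7. In partner A, C2 is doubly bonded to S4, S4 carries a formal positive charge and O8 carries a formal negative charge. C2 also bears two methyl groups. In partner B, C5 is a terminal methylene, doubly bonded to C7, and C7 bears an ester group and an acetoxy group. The bonds C2-C7 and O8-C5 form, and they close a five-membered ring of C2, S4, O8, C5 and C7. In the product C2-S4 and C7-C5 drop to single bonds.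

Now follow the forecaster's reasoning, one question at a time. The forecaster reasoned that the contact between C2 and C7 would stay long at the transition state, with two methyl groups on one carbon and two oxygen-containing substituents on the other. It expected a shorter contact for O8-C5, a bond between a small oxygen and an unsubstituted methylene. The forecaster concluded that averaging the two unequal bonds would give a central transition state.

For the height of the barrier, the forecaster judged that the sulfine would be only a moderately activated dipole. It also reasoned that the alkene would be heavily loaded at C7. It argued that the entropy lost in a bimolecular addition would add to the free-energy barrier on top of these. The forecaster guessed a definite figure for that barrier, and it guessed a definite length for each forming bond.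

With those guesses on the table, we can turn to the calculation and take them one by one. The saddle point between the two sides has a single imaginary frequency of 428i cm-1. Along the path the bonds change in one stage.

Begin with the carbon-carbon contact. The optimised structure has C2-C7 measuring 2.42 Å at the transition state. The forecast of 2.50 Å for C2-C7 came out 0.08 Å too long, which counts as a hit.

The contact between oxygen and the methylene end is the next thing to look at. Here the optimised structure has O8-C5 measuring 1.92 Å. The forecast of 2.02 Å for O8-C5 came out 0.10 Å too long, which counts as a hit.

For scale, the finished ring has C2-C7 measuring 1.57 Å at the product end of the path and O8-C5 measuring 1.42 Å.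

Lengths are one way to judge how far the bonds have come, and bond orders are another. The charges are IAO charges and the bond orders are of Wiberg's kind, in the IAO basis, at B3LYP-D3(BJ)/def2-SVP. The saddle point shows C2-C7 with a bond order of 0.28 at the transition state and O8-C5 with a bond order of 0.47. Three further bonds take part in the change, with C2-S4 with a bond order of 1.31, C7-C5 with a bond order of 1.38 and S4-O8 with a bond order of 1.07. Now put the two forming bonds on a common scale. C2-C7 stands at 29% of its change in bond order, and O8-C5 stands at 48% of its change in bond order. The two forming bonds have made 39% of their change in bond order on average. The blind forecast that the transition state would be central does not hold: the transition state is early.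

What about charge passing between the two molecules? Partner A has given up 0.06 e of charge at the transition state, and partner B has taken up 0.06 e of charge at the transition state.

That leaves the energy, and for that we need a convention: barriers are counted from the separated molecules; unless something else is named they are given in free energy (harmonic, 1 atm), in the gas phase, at ωB97M-V/def2-TZVP//B3LYP-D3(BJ)/def2-SVP. Among the frontier orbitals, the gap from the HOMO of partner A to the LUMO of partner B at B3LYP-D3(BJ)/def2-SVP, 5.0 eV, is smaller than the gap from the HOMO of partner B to the LUMO of partner A at B3LYP-D3(BJ)/def2-SVP, 5.7 eV. For the step as a whole, the calculation has a reaction energy of -10.9 kcal/mol in free energy (harmonic, 1 atm) between the separate, relaxed molecules of the two sides at ωB97M-V/def2-TZVP//B3LYP-D3(BJ)/def2-SVP in the gas phase.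

Now split the climb into its parts. The 17.7 kcal/mol of electronic energy to distort partner A, the 11.6 kcal/mol of electronic energy to distort partner B and the electronic interaction energy of -21.8 kcal/mol between them add up to the barrier of 7.5 kcal/mol in electronic energy above the separated molecules at B3LYP-D3(BJ)/def2-SVP in the gas phase.

The last number is the one the forecaster aimed at. Counted in free energy, the calculation arrives at a 34.4 kcal/mol barrier in free energy (harmonic, 1 atm) above the separated molecules at ωB97M-V/def2-TZVP//B3LYP-D3(BJ)/def2-SVP in the gas phase. The blind forecast of 27.0 kcal/mol for the barrier in free energy (harmonic, 1 atm) above the separated molecules at ωB97M-V/def2-TZVP//B3LYP-D3(BJ)/def2-SVP in the gas phase came out 7.4 kcal/mol too low.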